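How do the bonds change in `Cl[C:7]#[N+:1][O-:5].FC(F)(F)/[N:9]=[CH:4]/c1ccccc1>>FC(F)(F)[N:9]1[C:7](Cl)=[N:1][O:5][C@@H:4]1c1ccccc1`, and what margin do I keep on the barrier of a step like this?

Two bonds have to be made, C7-N9 and O5-C4, and no bond breaks outright. The step drawn here, read from left to right, is a 1,3-dipolar cycloaddition of a nitrile oxide to an imine.

Let us take the two molecules in turn. The nitrile oxide is `[O-:5][N+:1]#[C:7]Cl`. Its reacting chain runs C7, N1, O5. C7 carries the chlorine and is joined to N1 by a triple bond. N1 carries a formal positive charge, O5 carries a formal negative charge, and a single bond joins the two.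

The imine is `FC(F)(F)/[N:9]=[CH:4]/c1ccccc1`. Its reacting bond is the double bond N9-C4. N9 bears the trifluoromethyl group, and C4 bears a hydrogen and the phenyl group.

Now the changes. The two ends of the chain meet the two ends of the double bond: C7 bonds to N9, and O5 bonds to C4. C7-N1 goes from a triple bond to a double bond as drawn, and N9-C4 drops to a single bond. O5-N1 is drawn as a single bond on both sides.

The product is `FC(F)(F)[N:9]1[C:7](Cl)=[N:1][O:5][C@@H:4]1c1ccccc1`. New in it is a five-membered ring of C7, N1, O5, C4 and N9, closed by the two new bonds, and the formal charges are gone. C4 now bears O5 and N9 along with its hydrogen and phenyl group, and it is drawn as a stereocentre.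

Both barriers count from the separated molecules, at B3LYP-D3(BJ)/def2-SVP in the gas phase, with geometries and harmonic frequencies of that level; in this class two molecules meet at the saddle point. Zero-point energy is what a molecule's vibrations keep at absolute zero; a barrier takes in its change from starting point to saddle point. The barrier goes from 3.8 kcal/mol in electronic energy to 4.4 kcal/mol with zero-point energy: by +0.6 kcal/mol. Over 57 counted reactions of the class: a median of +0.8 kcal/mol, +0.5 kcal/mol to +1.4 kcal/mol for four in five. A margin of 0.6 kcal/mol around the electronic barrier plus 0.8 kcal/mol took in at least four in five of these reactions: keep it for a further reaction. Here: 4.6 kcal/mol by the sum, 4.4 kcal/mol by the calculation: 0.2 kcal/mol apart, inside the margin.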